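The first look goes to one drawing: `C[C:3](=[O:10])[CH:2]=[C:4]=[O:9].Br[C:8]#[CH:1]>>C[c:3]1[o:10][c:8](Br)[cH:1][c:4](=[O:9])[cH:2]1`. The forecaster thought of a chain of four atoms meeting a chain of two.

The drawing can be read before anything is computed. The product has a six-membered ring. Its members are O10, C3, C2, C4, C1 and C8. Two bonds must form, O10-C8 and C4-C1. O9 stays on C4 outside the ring, the bromine stays on C8, and the methyl group stays on C3. The step drawn here, read from left to right, is a [4+2] cycloaddition of an alpha-oxoketene with an alkyne to a 4H-pyran-4-one. Partner A is `C[C:3](=[O:10])[CH:2]=[C:4]=[O:9]`, which bears C2, C3, C4, O9 and O10, and partner B is `[CH:1]#[C:8]Br`, which bears C1 and C8.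

Which end of partner A meets which end of partner B, and how closely? The forecaster reasoned that the ketene carbon C4 would be a strongly electrophilic centre. It reasoned that the bromine would withdraw inductively from C8 and would pass lone-pair density through the pi system to C1. C1 should then be the more nucleophilic end of the alkyne. The forecaster expected C4 to reach toward C1 as the first and main contact. O10 should swing onto C8 only later. The carbon-carbon distance at the saddle point should therefore be the smaller of the two, with the carbon-oxygen bond still long.

What should the crossing cost, and what should it look like? The forecaster argued that the loss of alkyne linearity and the squeeze into a ring should cost energy. It guessed a height for the barrier on that reasoning, counted from the complex of the two partners. The forecaster pictured a transition state neither reactant-like nor product-like. The saddle point should be central.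

Now to the calculation, and to its terms. The level is ωB97M-V/def2-TZVP//B3LYP-D3(BJ)/def2-SVP in the gas phase and the energies are given in electronic energy, unless something else is named; a barrier is counted from the complex of the two partners.

Is there a single saddle point between the two ends? The optimised structure has a single imaginary frequency of 433i cm-1, and the path has a single stage.

Which frontier pairing lies nearest in energy? On one side stand the HOMO of partner A at -7.1 eV at B3LYP-D3(BJ)/def2-SVP and the LUMO of partner A at -1.7 eV at B3LYP-D3(BJ)/def2-SVP. On the other stand the HOMO of partner B at -7.4 eV at B3LYP-D3(BJ)/def2-SVP and the LUMO of partner B at 0.0 eV at B3LYP-D3(BJ)/def2-SVP. The gap from the HOMO of partner A to the LUMO of partner B at B3LYP-D3(BJ)/def2-SVP, 7.1 eV, is larger than the gap from the HOMO of partner B to the LUMO of partner A at B3LYP-D3(BJ)/def2-SVP, 5.8 eV.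

What does it take to bend the two molecules into their shapes at the saddle point? The electronic distortion energy of partner B at B3LYP-D3(BJ)/def2-SVP in the gas phase, 10.2 kcal/mol, is smaller than that of partner A, 15.5 kcal/mol. Against this stands an electronic interaction energy of -10.2 kcal/mol between the two distorted partners at the transition state at B3LYP-D3(BJ)/def2-SVP in the gas phase. The 15.5 kcal/mol of electronic energy to distort partner A, the 10.2 kcal/mol of electronic energy to distort partner B and the electronic interaction energy of -10.2 kcal/mol between them add up to the barrier of 15.5 kcal/mol in electronic energy above the separated molecules at B3LYP-D3(BJ)/def2-SVP in the gas phase. Next to it comes a barrier of 19.5 kcal/mol in electronic energy above the complex of the two partners at B3LYP-D3(BJ)/def2-SVP in the gas phase. One caution: in a basis of this size each partner borrows the other's basis functions once the two are close, which lowers the complex and the transition state by a few kcal/mol against the separated molecules (basis-set superposition).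

What does a surrounding medium do to the climb? Going from the gas phase to the SMD (solvation model based on density) continuum model of toluene at B3LYP-D3(BJ)/def2-SVP, in electronic energy, raises the barrier, counted from the separated molecules, by 1.1 kcal/mol. Going from the gas phase to the SMD (solvation model based on density) continuum model of acetonitrile at B3LYP-D3(BJ)/def2-SVP, in electronic energy, raises the barrier, counted from the separated molecules, by 2.1 kcal/mol.

How high is the climb from the complex with the other functionals? One of them gives a barrier of 20.3 kcal/mol in electronic energy above the complex of the two partners at PBE0-D3(BJ)/def2-TZVP//B3LYP-D3(BJ)/def2-SVP in the gas phase. A second gives a barrier of 26.9 kcal/mol in electronic energy above the complex of the two partners at ωB97X-D/def2-TZVP//B3LYP-D3(BJ)/def2-SVP in the gas phase. The third comes out at a barrier of 26.4 kcal/mol in electronic energy above the complex of the two partners at ωB97M-V/def2-TZVP//B3LYP-D3(BJ)/def2-SVP in the gas phase. The blind forecast of 24.0 kcal/mol for the barrier in electronic energy above the complex of the two partners at ωB97M-V/def2-TZVP//B3LYP-D3(BJ)/def2-SVP in the gas phase lies 2.4 kcal/mol under the calculated value.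

And the far side of the saddle point? Over the whole step the calculation arrives at a reaction energy in electronic energy between the minima at the two ends of the path at ωB97M-V/def2-TZVP//B3LYP-D3(BJ)/def2-SVP in the gas phase that comes to -58.5 kcal/mol.

How far apart do the atoms of the new bonds stand? The finished ring has an O10-C8 distance of 1.34 Å at the product end of the path and a C4-C1 distance of 1.47 Å. The saddle point has an O10-C8 distance of 2.26 Å at the transition state. The forecast of 2.55 Å for O10-C8 is 0.29 Å longer than the calculated value. The carbon-carbon contact there comes out as a C4-C1 distance of 2.09 Å. The forecast of 2.05 Å for C4-C1 is 0.04 Å shorter than the calculated value and counts as a hit.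

How much bonding has changed by then? The bond orders are of Wiberg's kind, in the IAO basis, at B3LYP-D3(BJ)/def2-SVP. The new contacts carry an O10-C8 bond order of 0.15 at the transition state and a C4-C1 bond order of 0.32. Within the old frameworks the saddle point has a C3-C2 bond order of 1.20, a C2-C4 bond order of 1.46 and a C8-C1 bond order of 2.46. The two bonds to oxygen in partner A stand at an O10-C3 bond order of 1.64 and a C4-O9 bond order of 1.95.

Where on the way from one end to the other does this structure lie? O10-C8 has covered 14% of the way to its product bond order, and C4-C1 has covered 30% of the way to its product bond order. C4-C1 is further along than O10-C8 at the transition state. The pair shows a synchronicity of 0.64 at the transition state. C4-C1 makes up 69% of the stretching of the two forming bonds in the imaginary mode. The two forming bonds have made 22% of their change in bond order on average at the transition state. The blind forecast that the transition state would be central does not hold: the saddle point is early.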